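The reacting atoms on the left sit in a five-membered ring joined to a benzene ring, and the whole change is drawn in `O=C(c1ccc[c:1](-[c:9]2[n:8][o:4][c:5](=O)[o:7]2)c1)C(F)(F)F>>O=C(c1ccc[c:1]([N:8]=[C:9]=[O:7])c1)C(F)(F)F.O=[C:5]=[O:4]`. The step drawn here, read from left to right, is a loss of carbon dioxide from a dioxazolone to an isocyanate (the Lossen type).

The left side is a single molecule, the dioxazolone `O=C(c1ccc[c:1](-[c:9]2[n:8][o:4][c:5](=O)[o:7]2)c1)C(F)(F)F`. Its five-membered ring runs through C9, N8, O4, C5 and O7 and closes back on C9, which makes two carbons, one nitrogen and two oxygens in the ring. C5 is a carbonyl carbon: it has O4 and O7 on either side and a further oxygen outside the ring. C9 has N8 and O7 as its ring neighbours and carries the benzene ring through C1. Both neighbours of C1 in the benzene ring carry only hydrogen, and none of the labelled atoms carries a hydrogen. The one other group on the benzene ring, meta to C1, is a ketone carbonyl bearing a trifluoromethyl group.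

The right side holds two molecules. The isocyanate `[O:7]=[C:9]=[N:8][c:1]1cccc(C(=O)C(F)(F)F)c1` has N8 on C1, then C9, then O7 in a chain, with double bonds drawn at both links. The other molecule is carbon dioxide, `O=[C:5]=[O:4]`, built from C5, O4 and the carbonyl oxygen of the ring.

The one new bond is C1-N8. Three bonds are gone: C1-C9, N8-O4 and C5-O7. C9-O7 rises to a double bond, and O4-C5 rises to a double bond as well.

The geometries come from B3LYP-D3(BJ)/def2-SVP and stay the same at both levels; electronic energies in the gas phase are used throughout; reaction energies are differences between the separate, relaxed molecules of the two sides. For this step the calculation gives a reaction energy of -42.1 kcal/mol at B3LYP-D3(BJ)/def2-SVP and of -39.0 kcal/mol at ωB97M-V/def2-TZVP, a shift of +3.1 kcal/mol. In this class, with 256 steps counted, the same change of level shifts the reaction energy by +3.1 kcal/mol in the median, by +2.8 kcal/mol to +3.5 kcal/mol in eight of ten; this step is among those counted and lies inside that span. With a further step of this class in hand, its reaction energy at B3LYP-D3(BJ)/def2-SVP plus 3.1 kcal/mol stands for the one at ωB97M-V/def2-TZVP, allowing 0.4 kcal/mol, that span's farthest reach from its median; what the margin covers is the shift's spread among the counted steps, not the error of either level. Worked on this step, -42.1 kcal/mol plus 3.1 kcal/mol makes -39.0 kcal/mol: the value at ωB97M-V/def2-TZVP, to the tenth.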